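The step `COC(=O)[N-:6][N+:7](C)=[CH2:9].O=C[CH:3]=[CH2:1]>>COC(=O)[N:6]1[N:7](C)[CH2:9][CH2:1][C@@H:3]1C=O` has to make two bonds, C9-C1 and N6-C3. C9-N7 drops to a single bond, and C1-C3 drops to a single bond. Nothing is lost outright: both partners stay whole and end up in one molecule.

What does each partner bring to these bonds? `[CH2:9]=[N+:7](C)[N-:6]C(=O)OC` brings a chain of three atoms, N6, N7 and C9. N6 carries the methoxycarbonyl group and a formal negative charge. N7 carries a methyl group and a formal positive charge, and C9 is a methylene end double-bonded to N7. `[CH2:1]=[CH:3]C=O` brings two atoms, C1 and C3, joined by a double bond. C1 is a methylene end, and C3 bears the formyl group.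

Which end meets which? C9 joins C1, so the two methylene ends become neighbours. N6 joins C3, so the carbon that bears the formyl group ends up on nitrogen.

What stands at the end of the step? In `COC(=O)[N:6]1[C@@H:3](C=O)[CH2:1][CH2:9][N:7]1C`, the atoms N6, N7, C9, C1 and C3 form a five-membered ring with two adjacent nitrogens. Both nitrogens are neutral as drawn, so the formal charges of the chain are gone. The bond between the two nitrogens is single on both sides of the arrow. C3 now holds four different groups: a hydrogen, the formyl group, N6 and C1. The methoxycarbonyl group on N6, the methyl group on N7 and the formyl group all stand outside the ring.

What shape does the transition state take? It is endo, with the formyl group s-cis to the C1-C3 double bond. How high is the barrier of this step?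

Each number in a solvent rests on single points at the gas-phase geometries, in electronic energy at B3LYP-D3(BJ)/def2-SVP, and is set against the gas phase; the barrier is counted from the complex of the two partners; up to 0.5 kcal/mol counts as about the same.

The step has, in the calculation, a barrier of 4.8 kcal/mol in the gas phase.

Acetonitrile raises the barrier by 0.7 kcal/mol in the conductor-like model and raises it by 0.4 kcal/mol in SMD: the second counts as about the same as in the gas phase.

Toluene raises the barrier by 0.4 kcal/mol in the conductor-like model and leaves it unchanged to the tenth of a kcal/mol in SMD: both count as about the same as in the gas phase.

Acetonitrile and toluene leave the barrier about where the other does, 0.3 kcal/mol apart, both in the conductor-like model.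

The charges are IAO charges.

The labelled atoms are N6, N7 and C9 of the one partner and C1 and C3 of the other, and at them C9-C1 and N6-C3 form while C9-N7 and C1-C3 drop to single bonds.

Signs aside, the labelled atoms bear 0.14 e less charge at the transition state than at the reactant end of the path.

Take 100 steps computed alike whose labelled atoms bear over 0.10 e less charge, signs aside, at the transition state: acetonitrile in the conductor-like model lowers the barrier in 31 of them, leaves it about the same in 36 and raises it in 33; this step is among the 33 with the higher barrier; in SMD acetonitrile leaves this step's barrier about the same.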